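`C=[C:1]([N:9]=[C:5](N)N)[NH:2]N`

On seeing the structures, the forecaster thought of a shift of the hydrazino nitrogen N2 from one carbon to another across a bridging nitrogen. The drawn structures allow that reading without any number. In the reactant `C=[C:1]([N:9]=[C:5](N)N)[NH:2]N` the atom N2 is bonded to C1, a carbon that also carries a terminal methylene group through a double bond and is singly bonded to N9. The atom N9 is in turn doubly bonded to C5, which bears two amino groups. In the product `C=[C:1]=[N:9][C:5](N)(N)[NH:2]N` the atom N2 sits on C5, which now carries four nitrogen atoms through single bonds. Four bonds are involved. N2-C5 forms. N2-C1 breaks. C5-N9 drops to a single bond. C1-N9 rises to a double bond. The reacting atoms N2, C1, N9 and C5 close a ring of four atoms at the transition state.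

The forecaster reasoned that the reactant enjoys conjugation across its vinyl and guanidine parts, and that the product would give this up for a cumulated pair of double bonds and a carbon with no pi bond at all. It reasoned that the step should therefore cost energy, and that the transition state should lie late on the path. For the barrier, the forecaster argued that a four-centre arrangement would suffer from poor orbital overlap. The forecaster thought that the two amino groups on C5 would push electron density toward that carbon, and that this should resist the approach of a nitrogen that itself carries a lone pair. From the late position the forecaster expected a stretched breaking bond and a forming bond that would already be fairly short.

The geometry of the saddle point comes first. The calculation gives lengths of 1.59 Å for N2-C5 and 1.88 Å for N2-C1 at the transition state. For reference, the calculation locates an N2-C1 distance of 1.43 Å at the reactant end of the path and an N2-C5 distance of 1.46 Å at the product end of the path. The saddle point carries a single imaginary frequency of 451i cm-1, and in that mode N2-C1 makes up 96% of the stretching of the two forming and breaking bonds in the imaginary mode.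

How far each bond has changed is a matter of bond orders; charges are IAO charges and bond orders are Wiberg bond orders in the IAO basis, at B3LYP-D3(BJ)/def2-SVP. By that count the calculation gives an N2-C5 bond order of 0.79 at the transition state and an N2-C1 bond order of 0.48. The two bonds of the bridge show a C5-N9 bond order of 0.98 and a C1-N9 bond order of 1.61. Expressed as progress, N2-C5 has covered 82% of the way to its product bond order, while N2-C1 has covered 55% of the way to its product bond order. As for the course of the path, the path runs in one stage, and along the path N2-C1 lags behind N2-C5. The charges on the receiving carbon can be followed as well: the calculation finds C5 with a charge of 0.36 e at the reactant end of the path and C5 with a charge of 0.42 e at the transition state.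

The question of energy remains. On the convention, what follows is electronic energy at M06-2X/def2-TZVP on geometries from B3LYP-D3(BJ)/def2-SVP in the gas phase wherever nothing else is named, with each barrier counted from the minimum at the reactant end of the path. The calculation gives a reaction energy of 25.1 kcal/mol in electronic energy between the minima at the two ends of the path at M06-2X/def2-TZVP//B3LYP-D3(BJ)/def2-SVP in the gas phase. For the height of the saddle point, the same saddle point gives a barrier in electronic energy above the minimum at the reactant end of the path in the gas phase of 62.7 kcal/mol at B3LYP-D3(BJ)/def2-SVP, 59.7 kcal/mol at ωB97M-V/def2-TZVP and 62.0 kcal/mol at M06-2X/def2-TZVP.

The items of the forecast can now be taken one by one. On the position of the transition state: the blind forecast that the transition state would be late holds: the transition state is late. On the breaking bond: the blind forecast of 1.95 Å for N2-C1 at the transition state came out 0.07 Å too long, which counts as a hit. On the forming bond: the forecast of 1.75 Å for N2-C5 came out 0.16 Å too long. On the barrier: the blind forecast of 45.0 kcal/mol for the barrier in electronic energy above the minimum at the reactant end of the path at M06-2X/def2-TZVP//B3LYP-D3(BJ)/def2-SVP in the gas phase came out 17.0 kcal/mol too low.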